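`N#C[C:4]1=[C:6](C#N)[C@H:9]2[CH2:2][CH2:7][C@@H:8]1[CH:1]=[C:5]2c1ccccc1`

Take nothing on trust and begin with what is drawn: C4 and C6 each carry a cyano group and share a double bond, C5 carries a phenyl group and shares a double bond with C1, and C9 and C8 are the bridgeheads. C9 is bonded to C6, C5 and C2; C8 is bonded to C4, C1 and C7; C2 and C7 form the two-carbon bridge. The reaction as drawn is `N#C[C:4]1=[C:6](C#N)[C@H:9]2[CH2:2][CH2:7][C@@H:8]1[CH:1]=[C:5]2c1ccccc1>>N#C[c:4]1[c:6](C#N)[cH:9][c:5](-c2ccccc2)[cH:1][cH:8]1.[CH2:2]=[CH2:7]`. As drawn, from left to right, this step is a retro-Diels-Alder loss of an alkene from a bicyclooctadiene to an arene. Two bonds break, C9-C2 and C8-C7. C2 and C7 leave as `C=C`, and C4, C6, C9, C5, C1 and C8 remain as the ring of `N#Cc1ccc(-c2ccccc2)cc1C#N`.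

From these structures the forecaster expected one transition state and no intermediate, so that the path would run in one stage. The forecaster argued that C8-C7 would stretch ahead of C9-C2. It reasoned that spin developing at C8 could spread through C1 onto the phenyl-bearing C5, while spin at C9 would end on C1, which would offer no aryl help. The forecaster judged that the two cyano groups would not tell the bridgeheads apart. The forecaster pictured both bonds at the transition state as stretched and still unbroken, and it judged that position central. The forecaster thought that breaking two single bonds would be costly, and it reasoned that the forming arene would bring the barrier below that of a thermal bond rupture.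

Terms first: energies are given in electronic energy at B3LYP-D3(BJ)/def2-SVP in the gas phase, unless something else is named, and a barrier is counted from the minimum at the reactant end of the path. Likewise, by bond order is meant the Wiberg bond order in the IAO basis, by charge the IAO charge.

Where do C9-C2 and C8-C7 stand partway up? At 27% of the stretch of the path in which the bonds change the electronic energy at B3LYP-D3(BJ)/def2-SVP in the gas phase is 25.0 kcal/mol above the minimum at the reactant end of the path, with C9-C2 at 1.90 Å (bond order 0.72), C8-C7 at 1.95 Å (0.69).

Where does the transition state lie? The transition state lies at 46% of the stretch of the path in which the bonds change. The blind forecast that the transition state would be central holds: judged by how far the bond changes have come, the transition state is central.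

The calculation assigns the step a barrier in electronic energy above the minimum at the reactant end of the path at B3LYP-D3(BJ)/def2-SVP in the gas phase that comes to 30.8 kcal/mol. Beside it stands a barrier in electronic energy above the minimum at the reactant end of the path at ωB97M-V/def2-TZVP//B3LYP-D3(BJ)/def2-SVP in the gas phase that comes to 36.6 kcal/mol. On the height of the barrier, the blind forecast of 36.0 kcal/mol for the barrier in electronic energy above the minimum at the reactant end of the path at B3LYP-D3(BJ)/def2-SVP in the gas phase was 5.2 kcal/mol too high.

Which goes, C8-C7 or C9-C2? The blind forecast that C8-C7 would change before C9-C2 along the path does not hold: along the path C8-C7 and C9-C2 change together. At the transition state, C8-C7 and C9-C2 are about equally far along. Taking each bond alone, C8-C7 reaches half of its change at 43% of the stretch of the path in which the bonds change. For the other bridgehead, C9-C2 reaches half of its change at 45% of that stretch.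

And the shape of the path? The blind forecast that the path would run in one stage holds: the path has a single stage.

Past the top, what is left of C9-C2 and C8-C7? At 50% of the stretch of the path in which the bonds change the electronic energy at B3LYP-D3(BJ)/def2-SVP in the gas phase is 30.5 kcal/mol above the minimum at the reactant end of the path, with C9-C2 at 2.14 Å (bond order 0.41), C8-C7 at 2.18 Å (0.38). The point at 50% of that stretch is not the path's end: its energy stands 30.7 kcal/mol above the minimum at the product end of the path. Between the two ends the calculation finds a reaction energy of -0.2 kcal/mol in electronic energy between the minima at the two ends of the path at B3LYP-D3(BJ)/def2-SVP in the gas phase. This step's reaction energy is better taken from ωB97M-V/def2-TZVP, which on the same geometries gives +3.1 kcal/mol. In electronic energy the step is therefore uphill, not downhill.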